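Start with the bonds of `O=[C:4]1[CH:6]=[C:2](C(F)(F)F)[C@@H:3]1c1ccoc1>>O=[C:4]=[CH:6]/[C:2](C(F)(F)F)=[CH:3]\c1ccoc1`: you need C4-C3 to break, but what happens to the bonds around it?

The step drawn here, read from left to right, is an electrocyclic ring opening of a cyclobutenone to a vinylketene.

Now answer that question from the drawing, label by label. C4-C3 breaks, C4-C6 rises to a double bond, C2-C3 rises to a double bond, and C6-C2 drops to a single bond. Is any new pair of atoms joined? None is: each bond on the right links two atoms that are already bonded on the left.

What do you have on the left? A cyclobutenone, a four-membered ring of carbon atoms with a ketone oxygen on one ring atom. C4 carries that oxygen, C6 carries a hydrogen, and C2 carries the trifluoromethyl group. C3 carries a hydrogen and a furan ring, attached through a furan carbon with no bond to the furan oxygen. C3 is also a stereocentre, drawn with a defined configuration.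

And on the right? You have an open chain with the ketene unit at one end, made up of the oxygen, C4 and C6. The furan ring stands at the other end, on C3, which is now an alkene carbon and a stereocentre no longer.

By reaction energy is meant the difference between the minima at the two ends of the path; the comparison is of electronic energies in the gas phase; the geometries come from B3LYP-D3(BJ)/def2-SVP and stay the same at both levels.

For this step the calculation gives a reaction energy of -9.6 kcal/mol at B3LYP-D3(BJ)/def2-SVP and of -6.1 kcal/mol at ωB97M-V/def2-TZVP; that is a shift of +3.5 kcal/mol.

Among the 127 steps counted for this class, the shift has its median at +3.3 kcal/mol; +1.9 kcal/mol to +5.0 kcal/mol holds eight of ten; among those counted, this step lies inside that span.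

Given a further step of the class, its reaction energy at B3LYP-D3(BJ)/def2-SVP plus 3.3 kcal/mol stands for the one at ωB97M-V/def2-TZVP, give or take 1.7 kcal/mol (how far that span reaches from its median); such a margin covers the move from one level to the other and says nothing of the error left at the second.

Applied to this step, the rule turns -9.6 kcal/mol into -6.3 kcal/mol (plus 3.3 kcal/mol), where ωB97M-V/def2-TZVP gives -6.1 kcal/mol; the two values lie 0.2 kcal/mol apart, inside the margin.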